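`C[C:8](=[C:3]=O)[CH2:1][C:4](N)=O`

Two sigma bonds change between the drawn structures: C4-C1 breaks and C3-C4 forms. The reaction is `C[C:8](=[C:3]=O)[CH2:1][C:4](N)=O>>C[C:8]([C:3](=O)[C:4](N)=O)=[CH2:1]`. In the reactant `C[C:8](=[C:3]=O)[CH2:1][C:4](N)=O`, C8 carries a methyl group, the methylene carbon C1 and the ketene carbon C3, to which it is joined by a double bond; C3 bears a terminal oxygen through a second double bond. C1 holds the amide carbon C4, which carries an amino group and a carbonyl oxygen. In the product `[CH2:1]=[C:8](C)[C:3](=O)[C:4](N)=O`, the whole amide group stands on C3, which has become a ketone carbon, and C1 is a terminal methylene carbon. The amide group therefore changes its place from C1 to C3, two atoms that are both bonded to C8. The skeleton adjusts with it: C3-C8 drops to a single bond, and C8-C1 rises to a double bond. The four reacting atoms C1, C8, C3 and C4 make up a ring of four atoms at the transition state, with C4 held between C1 and C3.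

Several questions arise from this drawing. How far is C4 from each of its two carbon partners at the saddle point? What share of its change has each of the two sigma bonds made there? What has become of the two bonds at C8? How high is the barrier for a carbon group that shifts over a ring of four?

On the distances, the calculation gives this result: C4-C1 at the transition state, 2.19 Å, is longer than C3-C4, 2.12 Å. For the bonding that remains at such distances a convention is needed: by bond order is meant the Wiberg bond order in the IAO basis, by charge the IAO charge, at B3LYP-D3(BJ)/def2-SVP on the data set's geometries. The calculation gives a bond order of 0.38 for C4-C1 at the transition state and a bond order of 0.32 for C3-C4. Expressed as shares of the change between reactant and product, C4-C1 has made 60% of its change in bond order, and C3-C4 has made 36% of its change in bond order. On average, the two forming and breaking bonds have made 48% of their change in bond order on average, and this is a central transition state. The two bonds at C8 are the next to ask about. For them the calculation gives a bond order of 1.41 for C3-C8 at the transition state and a bond order of 1.32 for C8-C1. How is charge distributed over the shifting carbon and the two carbons that hold it? The calculation gives a charge of 0.31 e on C4, a charge of 0.33 e on C3 and a charge of -0.21 e on C1.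

The energies come next, and their convention is as follows: barriers are counted from the reactant as the data set optimised it on its own; unless something else is named they are given in electronic energy, in the gas phase, at B3LYP-D3/TZVP. The RGD1 data set reports no path followed from this saddle point at a DFT level; it assigned the saddle point to this reaction with a trained classifier; the energies, at B3LYP-D3/TZVP, are the set's own, and the bond orders and charges are ours, at B3LYP-D3(BJ)/def2-SVP on the set's geometries. The data set lists this step in the opposite direction: the side told here as the reactant is the one that it lists as the product, and the barrier told here is counted from the data set's own energies of the saddle point and of that side. For the shift of the amide group the calculation gives a barrier in electronic energy at B3LYP-D3/TZVP in the gas phase (above the reactant as the data set optimised it on its own) that comes to 73.6 kcal/mol. How do the two sides compare? The calculation gives a -3.3 kcal/mol reaction energy in electronic energy at B3LYP-D3/TZVP in the gas phase (between the molecules of the two sides, each as the data set optimised it on its own). For the way back it gives a 77.0 kcal/mol reverse barrier in electronic energy at B3LYP-D3/TZVP in the gas phase (above the product as the data set optimised it on its own).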